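`Nc1co[cH:2][n:7]1`

N7-H2 is the bond to be made and C2-H2 the bond to be broken in `Nc1co[cH:2][n:7]1>>Nc1c[o+][c-:2][nH:7]1`. The steps of one class all share one pattern of changing bonds between the same elements; in this step a hydrogen-nitrogen bond forms and a carbon-hydrogen bond breaks; the members are steps that start from one molecule, taken from two public data sets and computed anew. The sorting looks at the changing bonds and at which of them share an atom, at nothing beyond in the molecule; the members hold up to 9 non-hydrogen atoms.

What is the starting molecule? It is a five-membered ring of one oxygen, one nitrogen and three carbons, with N7 as the ring nitrogen. C2 stands between the ring oxygen and N7 and carries H2, its one hydrogen. The ring carbon on the other side of N7 carries an amino group. The remaining ring carbon links that carbon to the oxygen and carries a hydrogen of its own. N7 carries no hydrogen in the reactant, and the drawing shows no formal charge anywhere in the molecule.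

How far apart are the two reacting atoms in the drawing? C2 and N7 are directly bonded ring neighbours, and H2 is the one atom that changes its partner.

What is new in the product? N7 now bears the former H2, and C2 bears no hydrogen at all. The drawing puts a formal negative charge on C2 and a formal positive charge on the ring oxygen. The two charges cancel, and the product is an isomer of the reactant.

Counted from the minimum at the reactant end of the path: electronic energies, gas phase, geometries from B3LYP-D3(BJ)/def2-SVP throughout. This step's barrier reads 76.0 kcal/mol at B3LYP-D3(BJ)/def2-SVP and 74.2 kcal/mol at ωB97M-V/def2-TZVP, a move by -1.8 kcal/mol. Of its class 223 steps are computed alike: for them that move has a median of -0.8 kcal/mol, and eight of ten lie between -2.2 kcal/mol and +1.9 kcal/mol: this step lies inside that span. A median move of -0.8 kcal/mol is less than the scatter around it: the allowance counts for more than the median; the barrier at ωB97M-V/def2-TZVP of a next step computed alike is estimated by its barrier at B3LYP-D3(BJ)/def2-SVP with the class's median added, give or take 2.7 kcal/mol: it held in eight of ten or more of these steps. If nothing is added, this step's barrier at B3LYP-D3(BJ)/def2-SVP is 1.8 kcal/mol off the one at ωB97M-V/def2-TZVP; once the median is added the distance is 1.0 kcal/mol (the sum: 75.2 kcal/mol): within the allowance. This step is one of the 223 steps counted.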